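The forecaster thought of a reluctant three-atom molecule on seeing `[N-:8]=[N+:3]=[O:5].COC[C:1]1=[CH:2]CCCC1>>COC[C@@:1]12CCCC[C@@H:2]1[N:8]=[N:3][O:5]2`. It reasoned that the ends of this linear molecule were held in a very stable, strongly bound unit.

The step drawn here, read from left to right, is a 1,3-dipolar cycloaddition of nitrous oxide to an alkene.

Partner A is `[N-:8]=[N+:3]=[O:5]`, which bears N3, O5 and N8, and partner B is `COC[C:1]1=[CH:2]CCCC1`, which bears C1 and C2. In the drawing, the six-membered ring of partner B holds the double bond between C1 and C2. C1 carries the methoxymethyl group, and C2 carries a hydrogen. Two bonds form, O5-C1 and N8-C2, and they close a five-membered ring that shares C1 and C2 with the six-membered one. C1-C2 drops to a single bond, and so does O5-N3.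

What should it cost to reach the transition state? The forecaster reasoned that bending partner A and reorganising its charge should be the costly part. It also argued that two molecules becoming one should lose translational and rotational freedom. The forecaster concluded that this penalty should come on top of the electronic barrier, and that the two costs should sum to its figure for the free-energy barrier.

Which new bond should be the shorter one at the transition state? The forecaster judged C1 the site more prone to cationic character. It took N8 for the more nucleophilic end, probably mistakenly, since in nitrous oxide that end is usually the oxygen, and so reasoned that N8 should attach to the less substituted C2 first, and that O5 should trail toward C1. The forecaster expected an uneven transition state with N8-C2 clearly shorter than O5-C1.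

Where on the path should the transition state lie? The forecaster pictured the new bonds as partly made and the ring as still open. It concluded that the transition state should be central.

Now to the calculation and the geometry of its saddle point. The optimised structure has N8-C2 at 2.01 Å at the transition state. The forecast of 2.02 Å for N8-C2 was 0.01 Å too long, which counts as a hit. The oxygen end of partner A comes into view in the same structure, with O5-C1 at 2.09 Å. The forecast of 2.30 Å for O5-C1 was 0.21 Å too long. The path ends with N8-C2 at 1.48 Å at the product end of the path and O5-C1 at 1.45 Å.

How far have the bonds come at the saddle point? By bond order is meant the Wiberg bond order in the IAO basis, by charge the IAO charge, at B3LYP-D3(BJ)/def2-SVP. The two new bonds show an N8-C2 bond order of 0.45 at the transition state and an O5-C1 bond order of 0.31. The bonds present from the start carry a C1-C2 bond order of 1.41, an O5-N3 bond order of 1.37 and an N8-N3 bond order of 2.08. N8-C2 stands at 47% of its change in bond order, and O5-C1 stands at 35% of its change in bond order. On average the two forming bonds stand at 41% of their change in bond order. The blind forecast that the transition state would be central holds: the transition state is central. Does the path pause anywhere on its way? Along the path the bonds change in one stage.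

How much charge passes between the two molecules? Partner B has given up 0.20 e of charge at the transition state, and partner A has taken up 0.20 e of charge at the transition state.

Which frontier orbitals face each other across the narrower gap? The separate molecules offer the HOMO of partner B at -6.6 eV at B3LYP-D3(BJ)/def2-SVP and the LUMO of partner A at -0.5 eV at B3LYP-D3(BJ)/def2-SVP. The gap from the HOMO of partner B to the LUMO of partner A at B3LYP-D3(BJ)/def2-SVP, 6.1 eV, is smaller than the gap from the HOMO of partner A to the LUMO of partner B at B3LYP-D3(BJ)/def2-SVP, 9.7 eV.

Energy comes next. Unless the sentence names something else, read every energy as free energy (harmonic, 1 M) at ωB97M-V/def2-TZVP on geometries from B3LYP-D3(BJ)/def2-SVP in the gas phase and every barrier as measured from the separated molecules.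

What does it take to bring each partner into the shape of the saddle point? The electronic distortion energy of partner B at B3LYP-D3(BJ)/def2-SVP in the gas phase, 10.9 kcal/mol, is smaller than that of partner A, 36.9 kcal/mol. The 36.9 kcal/mol of electronic energy to distort partner A, the 10.9 kcal/mol of electronic energy to distort partner B and the electronic interaction energy of -23.5 kcal/mol between them add up to the barrier of 24.3 kcal/mol in electronic energy above the separated molecules at B3LYP-D3(BJ)/def2-SVP in the gas phase.

Does a surrounding medium move that electronic barrier? Going from the gas phase to the SMD (solvation model based on density) continuum model of toluene at B3LYP-D3(BJ)/def2-SVP, in electronic energy, moves the barrier, counted from the separated molecules, by 0.3 kcal/mol: the two values count as about the same. Going from the gas phase to a conductor-like polarizable continuum model of acetonitrile at B3LYP-D3(BJ)/def2-SVP, in electronic energy, moves the barrier, counted from the separated molecules, by 0.1 kcal/mol: the two values count as about the same. Going from the gas phase to the SMD (solvation model based on density) continuum model of acetonitrile at B3LYP-D3(BJ)/def2-SVP, in electronic energy, lowers the barrier, counted from the separated molecules, by 1.3 kcal/mol.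

What separates the two ends of the step? The calculation assigns it a -1.2 kcal/mol reaction energy at ωB97M-V/def2-TZVP//B3LYP-D3(BJ)/def2-SVP in the gas phase, in free energy (harmonic, 1 M), between the separate, relaxed molecules of the two sides.

How high, finally, is the climb in free energy? On the geometries optimised at B3LYP-D3(BJ)/def2-SVP, the saddle point's and those of the minima on both sides, the barrier in free energy (harmonic, 1 M) above the separated molecules in the gas phase comes to 34.5 kcal/mol at B3LYP-D3(BJ)/def2-SVP, 39.0 kcal/mol at B3LYP/6-31G(d), 37.4 kcal/mol at M06-2X/6-31G(d), 39.1 kcal/mol at ωB97X-D/def2-SVP and 40.0 kcal/mol at ωB97M-V/def2-TZVP. The blind forecast of 37.0 kcal/mol for the barrier in free energy (harmonic, 1 M) above the separated molecules at ωB97M-V/def2-TZVP//B3LYP-D3(BJ)/def2-SVP in the gas phase was 3.0 kcal/mol too low.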